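`C[C:2]#[N+:7][CH2-:9].C[C:3]#[C:6]c1cccc([N+](=O)[O-])c1`

C2-C6 and C9-C3 are the two bonds that have to be made in `C[C:2]#[N+:7][CH2-:9].C[C:3]#[C:6]c1cccc([N+](=O)[O-])c1>>C[C:2]1=[N:7][CH2:9][C:3](C)=[C:6]1c1cccc([N+](=O)[O-])c1`. No bond is drawn as broken outright.

As drawn, from left to right, this step is a 1,3-dipolar cycloaddition of a nitrile ylide to an alkyne.

What does each molecule bring to the reaction? The nitrile ylide is a chain of three reacting atoms: C2, N7 and C9. C2 carries a methyl group and is joined to N7 by a triple bond. N7 bears the formal positive charge and is joined by a single bond to C9, a methylene end with the formal negative charge. The alkyne contributes the triple bond C6-C3. Its carbon C3 carries a methyl group, and C6 carries a phenyl ring with a nitro group in the meta position.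

Which end of the ylide meets which end of the alkyne? The methylene end C9 meets C3, the alkyne carbon with the methyl group. C2 meets C6, the alkyne carbon with the aryl ring.

What is new in the product? It holds a five-membered ring and has no formal charges outside the nitro group. C2 now bears its methyl group, the new bond to C6 and a double bond to nitrogen. C3 and C6 are joined by a double bond; C3 also bears the new bond to C9, and C6 the new bond to C2.

Counted from the separated molecules: electronic energies, gas phase, geometries from B3LYP-D3(BJ)/def2-SVP throughout.

The barrier of this step: 13.3 kcal/mol at B3LYP/def2-SVP; 5.0 kcal/mol at B3LYP-D3(BJ)/def2-SVP; the move, -8.3 kcal/mol.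

Over 143 steps of the class, computed alike, that change has a median of -6.3 kcal/mol; its middle eight tenths run from -9.1 kcal/mol to -5.2 kcal/mol: this step lies inside that span.

Take the barrier at B3LYP/def2-SVP of a next step computed alike and add the median of its class; the barrier at B3LYP-D3(BJ)/def2-SVP should lie within 2.8 kcal/mol of that: of the steps counted, eight of ten or more bear that out.

If nothing is added, this step's barrier at B3LYP/def2-SVP is 8.3 kcal/mol off the one at B3LYP-D3(BJ)/def2-SVP; the class's median added gives a sum of 7.0 kcal/mol, 2.0 kcal/mol away: within the allowance.

This step is itself among the 143 steps counted.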